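Notes to self on the ring closure of `C/N=N/N=O` to `Cn1n2on12`. What the forecaster could see: the two drawn structures, the list of bonds that change, the level, the medium and the questions asked. What it could not see: any energy, any length, any bond order from the calculation.

Reading the structures myself. The labelled reaction is `C/[N:3]=[N:8]/[N:2]=[O:7]>>C[n:3]1[n:2]2[o:7][n:8]21`. The reactant is an open chain. The methyl group sits on N3, N3 is doubly bonded to N8, N8 is singly bonded to N2, and N2 is doubly bonded to the terminal O7. In the product N8-O7 forms and N2-N3 forms. That gives two three-membered rings in the drawn product, and they share the edge between N2 and N8. The double bonds of the chain are drawn single in the product. The methyl group stays on N3 throughout.

Now the forecast, retold. The forecaster reasoned that the chain gives up two pi bonds and its delocalisation for two sigma bonds in a cage where every ring atom carries a lone pair. It reasoned that the methyl group would be a spectator and that nothing in the molecule would stabilise the cage. The product should therefore lie very high above the reactant, and the transition state was expected to be late. The forecaster thought that both rings would close in one motion, since closing only one ring should give something even worse off. A late saddle point should have forming bonds that are already fairly short, though still expected to be beyond ordinary single-bond lengths. The forecaster judged that the nitrogen-oxygen contact would be the somewhat longer of the two at that stage. For the barrier it expected a very large value that should exceed the reaction energy only slightly.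

On to the calculation, geometry before energy. At the saddle point the reacting atoms form a ring of four atoms. The optimised structure has N8-O7 at 1.67 Å at the transition state, to be set against N8-O7 at 1.44 Å at the product end of the path. For this contact, the blind forecast of 1.70 Å for N8-O7 at the transition state was 0.03 Å too long, which counts as a hit. The other closing contact comes out as N2-N3 at 1.83 Å, and the cage ends with N2-N3 at 1.48 Å at the product end of the path. The blind forecast of 1.65 Å for N2-N3 at the transition state was 0.18 Å too short. The guess that the nitrogen-oxygen contact would be the longer of the two at the saddle point does not hold: it is the shorter.

Next question: how far along are the bonds at that point? A convention to fix for my later reading: the charges are IAO charges and the bond orders are of Wiberg's kind, in the IAO basis, at B3LYP-D3(BJ)/def2-SVP. By that count N8-O7 has made 65% of its change in bond order at the transition state, and N2-N3 has made 64% of its change in bond order. The two former double bonds show an N2-O7 bond order of 1.26 and an N8-N3 bond order of 1.27. The calculation also reports a synchronicity of 1.00 at the transition state, and the path has a single stage. Regarding where the saddle point lies on the path, the blind forecast that the transition state would be late holds: the saddle point is late.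

Last, the energies. Convention for these: the level is ωB97M-V/def2-TZVP//B3LYP-D3(BJ)/def2-SVP in the gas phase and the energies are given in electronic energy, unless something else is named; a barrier is counted from the minimum at the reactant end of the path. Going from chain to cage carries a reaction energy of 61.4 kcal/mol in electronic energy between the minima at the two ends of the path at ωB97M-V/def2-TZVP//B3LYP-D3(BJ)/def2-SVP in the gas phase. The climb to the saddle point comes out as a barrier of 83.4 kcal/mol in electronic energy above the minimum at the reactant end of the path at ωB97M-V/def2-TZVP//B3LYP-D3(BJ)/def2-SVP in the gas phase. Against that number, the blind forecast of 70.0 kcal/mol for the barrier in electronic energy above the minimum at the reactant end of the path at ωB97M-V/def2-TZVP//B3LYP-D3(BJ)/def2-SVP in the gas phase was 13.4 kcal/mol too low. At this level, the barrier exceeds the reaction energy by more than the slight margin that the forecaster expected.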